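I start with the drawing: `O=[C:4]=[CH:2]C(F)(F)F.FC(F)(F)C=[C:6]=[O:5]>>O=[C:4]1[C@@H:2](C(F)(F)F)/[C:6](=C/C(F)(F)F)[O:5]1`. C2 carries one hydrogen and a trifluoromethyl group. C4, its neighbour, is the carbonyl carbon of that ketene. In the partner, C6 is bonded to O5, and the carbon beside C6 carries the other trifluoromethyl group.

Now I count the changes. Two bonds form, C2-C6 and C4-O5. C2-C4 drops to a single bond. C6-O5 drops to a single bond. The product holds a four-membered ring with one exocyclic carbon-carbon double bond.

As drawn, from left to right, this step is a [2+2] cycloaddition of two ketenes to a 4-alkylidene beta-lactone (the diketene type).

I begin with what a forecaster expected from these structures alone. The forecaster reasoned that C2 would attack C6 and that O5 would then close the ring at C4. The forecaster thought the trifluoromethyl groups would pull two ways. They should make C6 more open to attack. They should also drain electron density from C2, the attacking carbon. The forecaster concluded that the barrier should lie above that of the parent ketene. The forecaster reasoned that the cumulated double bonds would store much energy, so the step should run downhill. It reasoned that the four-membered ring and the lost conjugation would limit the gain.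

Now I need a number. Unless something else is named, an energy here is an electronic energy at ωB97M-V/def2-TZVP on geometries from B3LYP-D3(BJ)/def2-SVP in the gas phase, and a barrier is counted from the separated molecules. The calculation gives a barrier of 24.3 kcal/mol in electronic energy above the separated molecules at ωB97M-V/def2-TZVP//B3LYP-D3(BJ)/def2-SVP in the gas phase. On the height of this climb, the blind forecast of 29.0 kcal/mol for the barrier in electronic energy above the separated molecules at ωB97M-V/def2-TZVP//B3LYP-D3(BJ)/def2-SVP in the gas phase was 4.7 kcal/mol too high.

The separated molecules are one zero. The two ketenes also meet in a complex at the reactant end of the path, and I take that minimum as a second zero. Counted from there, I get a barrier of 28.0 kcal/mol in electronic energy above the complex of the two partners at ωB97M-V/def2-TZVP//B3LYP-D3(BJ)/def2-SVP in the gas phase. Next I want the distance between the two starting points. Counted from the complex of the two partners the barrier in electronic energy at B3LYP-D3(BJ)/def2-SVP in the gas phase is 5.6 kcal/mol higher than counted from the separated molecules. Keep basis-set superposition in mind: with a double-zeta basis, partners that sit close use each other's basis functions, so the complex and the saddle point both come out a few kcal/mol too low relative to the separated molecules.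

Now I keep the geometries and change the method. I line the results up. On the geometries optimised at B3LYP-D3(BJ)/def2-SVP, the saddle point's and those of the minima on both sides, the barrier in electronic energy above the separated molecules in the gas phase comes to 22.6 kcal/mol at B3LYP-D3(BJ)/def2-SVP, 20.4 kcal/mol at B3LYP-D3(BJ)/6-31G(d), 21.7 kcal/mol at PBE0-D3(BJ)/def2-TZVP, 25.9 kcal/mol at ωB97X-D/def2-TZVP and 24.3 kcal/mol at ωB97M-V/def2-TZVP. I take the shifts one at a time. Set against B3LYP-D3(BJ)/def2-SVP, B3LYP-D3(BJ)/6-31G(d)//B3LYP-D3(BJ)/def2-SVP lowers the barrier, counted from the separated molecules, by 2.2 kcal/mol, both in electronic energy in the gas phase. Next, set against B3LYP-D3(BJ)/def2-SVP, PBE0-D3(BJ)/def2-TZVP//B3LYP-D3(BJ)/def2-SVP moves the barrier, counted from the separated molecules, by 0.9 kcal/mol, which counts as about the same, both in electronic energy in the gas phase. Then, set against B3LYP-D3(BJ)/def2-SVP, ωB97X-D/def2-TZVP//B3LYP-D3(BJ)/def2-SVP raises the barrier, counted from the separated molecules, by 3.3 kcal/mol, both in electronic energy in the gas phase.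

That leaves the place where the step ends. I land on a reaction energy of -24.2 kcal/mol in electronic energy between the separate, relaxed molecules of the two sides at ωB97M-V/def2-TZVP//B3LYP-D3(BJ)/def2-SVP in the gas phase. The blind forecast of -18.0 kcal/mol for the reaction energy in electronic energy between the separate, relaxed molecules of the two sides at ωB97M-V/def2-TZVP//B3LYP-D3(BJ)/def2-SVP in the gas phase was 6.2 kcal/mol too high. I note a reaction energy of -20.6 kcal/mol in electronic energy between the minima at the two ends of the path at ωB97M-V/def2-TZVP//B3LYP-D3(BJ)/def2-SVP in the gas phase. I also write down a reaction energy of -19.8 kcal/mol in electronic energy between the minima at the two ends of the path at B3LYP-D3(BJ)/def2-SVP in the gas phase.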